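`FC(F)(F)S[C:2]([O:4][CH2:8][CH:5]=[CH2:7])=[S:1]`

On C2 of the reactant `[CH2:7]=[CH:5][CH2:8][O:4][C:2](=[S:1])SC(F)(F)F` sit three groups: S1, joined by a double bond; a sulfur atom that bears the trifluoromethyl group; and O4, which leads to the allyl chain. In that chain O4 is bonded to the methylene carbon C8, C8 to C5, and C5 by a double bond to the terminal methylene carbon C7. The full change is `FC(F)(F)S[C:2]([O:4][CH2:8][CH:5]=[CH2:7])=[S:1]>>FC(F)(F)S[C:2](=[O:4])[S:1][CH2:7][CH:5]=[CH2:8]`. The step drawn here, read from left to right, is a concerted [3,3] rearrangement of an O-allylic thiono compound to the S-allylic thiolo compound.

Comparing the two sides, S1-C7 forms and O4-C8 breaks. C2-O4 rises to a double bond and S1-C2 drops to a single bond. In the chain, C8-C5 rises to a double bond and C5-C7 drops to a single bond. The atoms S1, C2, O4, C8, C5 and C7 make up the reacting ring of six atoms, and the sulfur bearing the trifluoromethyl group is attached to this ring at C2.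

What do the two bonds look like at the saddle point? The six ring atoms there lie in a boat, and the optimised structure has 2.70 Å for S1-C7 and 1.93 Å for O4-C8 at the transition state. The ends of the path supply the reference points, with O4-C8 measuring 1.45 Å at the reactant end of the path and S1-C7 measuring 1.85 Å at the product end of the path. Bond orders are Wiberg bond orders in the IAO basis and charges are IAO charges, at B3LYP-D3(BJ)/def2-SVP. How far has each bond come in its change? S1-C7 stands at 25% of its change in bond order at the transition state, while O4-C8 stands at 55% of its change in bond order. Along the path S1-C7 lags behind O4-C8. Which bond carries the motion across the saddle point? The structure has a single imaginary frequency of 344i cm-1, and of the stretching of the two forming and breaking bonds in the imaginary mode, O4-C8 makes up 73%. What happens to the charge on the departing oxygen? The path starts with a charge of -0.29 e on O4 at the reactant end of the path and reaches a charge of -0.38 e on O4 at the transition state.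

Where does this saddle point lie between reactant and product? This is a central transition state, and along the path the bonds change in one stage.

How high is it? The level here is ωB97M-V/def2-TZVP//B3LYP-D3(BJ)/def2-SVP in the gas phase and the kind of energy electronic energy, save where another is named; a barrier is measured from the reactant at its lowest located minimum. The calculation gives a 27.7 kcal/mol barrier at ωB97M-V/def2-TZVP//B3LYP-D3(BJ)/def2-SVP in the gas phase, in electronic energy, above the reactant at its lowest located minimum. Where does the step end? The path closes with a -14.5 kcal/mol reaction energy at ωB97M-V/def2-TZVP//B3LYP-D3(BJ)/def2-SVP in the gas phase, in electronic energy, between the reactant and the product, each at its lowest located minimum.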